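The first thought came on reading this drawn reaction: `CC(C)(c1cc2c(cc1)CC[N:4](C[C@@H](O)COC1CCOCC1)C2)C.[CH2:7]([Cl:6])C(=O)NC>>CNC(=O)[CH2:7][N@+:4]1(C[C@@H](O)COC2CCOCC2)CCc2ccc(C(C)(C)C)cc2C1.[Cl-:6]`. The drawing shows a displacement of halide from an alkyl halide by a tertiary amine. The forecaster thought the step would be difficult in itself, since two neutral molecules would have to give an ammonium cation and a chloride ion.

The drawing shows what is on offer. The substrate carries N4 in a ring fused to a benzene ring with a tert-butyl group, and the third group on N4 is a side chain with a hydroxyl group. The chloroacetamide has C7 between the amide carbonyl and Cl6. N4-C7 forms and C7-Cl6 breaks.

The forecaster reasoned that several features should help. It reasoned that the amide carbonyl would activate C7 toward displacement. It thought the side-chain hydroxyl group could give the developing chloride some internal support. The forecaster judged that the amide hydrogen could lean toward the departing chlorine, though with some awkwardness in the geometry. The forecaster assumed that bringing two molecules together would cost a further amount of free energy. That cost would come on top of the electronic barrier.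

For the transition state, the forecaster expected C7-Cl6 to be stretched well beyond its normal length. Contacts to chlorine should favour that stretching, and the activated carbon should moderate it. The forming N4-C7 bond should be clearly longer than a finished ammonium bond and should be well developed.

Now for the numbers. Both geometries and energies rest on a neural network potential, OrbMol v2. The scale is gas-phase free energy (298 K and 1 atm, low modes treated after Grimme), from the isolated molecules, unless said otherwise.

How high is the step? The computation shows a 34.5 kcal/mol barrier. The blind forecast of 28.0 kcal/mol for the barrier was 6.5 kcal/mol too low. A single initial conformer stands behind the barrier.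

Next comes the geometry around the reacting carbon. GFN2-xTB provided charges and Wiberg bond orders. The three reacting atoms line up with an angle N4-C7-Cl6 of 172° in the transition structure. For the two changing bonds, the computation gives C7-Cl6 with a bond order of 0.48 in the transition state, beside N4-C7 with a bond order of 0.37.

Now the length of the bond to chlorine. The chloroacetamide as drawn has C7-Cl6 of length 1.78 Å at the start of the path, and the saddle point has C7-Cl6 of length 2.33 Å at the transition state. The guess of 2.40 Å for C7-Cl6 proved 0.07 Å too long.

Then the new bond to nitrogen. The product has N4-C7 measuring 1.50 Å at the path's product end, and the saddle point has N4-C7 of length 2.04 Å at the transition state. The guess of 2.00 Å for N4-C7 proved 0.04 Å too short. The potential stands in for ωB97M-V/def2-TZVPD.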